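Student: In `[H]/[O+:9]=[C-:7]\[CH:1](N=C)[C:3](=C)N>>C=N/[CH:1]=[C:7](/[OH:9])[C:3](=C)N`, which bonds have to be made and broken, and what does the molecule look like on each side?

Tutor: C7-C3 has to be made and C3-C1 has to be broken. What changes in this step is this: a carbon-carbon bond forms, a carbon-carbon bond breaks, a carbon-carbon single bond becomes a double bond and a carbon-oxygen double bond becomes a single bond; the class of this step holds steps that start from one molecule, taken from a public data set and computed anew, that share one pattern of such changes with it. The class takes in which changing bonds share an atom and leaves out all else in a structure; in size the members go up to 10 non-hydrogen atoms.

Take the reactant atom by atom. C7 carries a formal negative charge and has two neighbours, O9 and C1. O9 carries the formal positive charge, is double-bonded to C7 and bears one hydrogen. C1 is a saturated carbon with four neighbours: C7, C3, one hydrogen, and the nitrogen of an imine whose other end is a methylene group. C3 is an alkene carbon: it bears a methylene end through a double bond and an amino group, and its remaining bond goes to C1.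

Between the two sides, C3-C1 breaks and C7-C3 forms, C7-O9 drops to a single bond and C7-C1 rises to a double bond. At the saddle point C1, C3 and C7 form a three-membered ring, and O9 lies outside it. The product carries no formal charge: C7 now bears C3 and a hydroxyl group and stands double-bonded to C1, which bears the imine nitrogen and one hydrogen.

B3LYP-D3(BJ)/def2-SVP, gas phase, for energies, geometries and harmonic frequencies alike; in this class one molecule passes through the saddle point, and both barriers count from the minimum at the reactant end of the path. The zero-point energy is the vibrational energy left at absolute zero; the saddle point's share less the starting point's is added to the electronic barrier. In electronic energy the barrier is 20.6 kcal/mol, with zero-point energy 19.4 kcal/mol: this step's correction comes to -1.2 kcal/mol. -1.1 kcal/mol is the median correction over 46 of the class's steps, and -1.9 kcal/mol to -0.7 kcal/mol holds four in five of them; the step told here lies inside that range. With only the electronic barrier of a further step in hand: take off 1.1 kcal/mol, keep 0.8 kcal/mol as margin; at least four of five counted steps lay inside. Here: 19.5 kcal/mol with the median correction, 19.4 kcal/mol by the calculation: 0.1 kcal/mol apart, inside the margin.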